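`[Au+:2]<-1(<-[P:5](C2CCCCC2)(C2CCCCC2)C2CCCCC2)<-[C:3](CN[C:1](Cc2csc(n2)Nc2ccc(cc2)[C@@H](C)CC)=[O:6])#[CH:4]1`

The organic partner is an amide with a terminal alkyne, held side-on on Au2 through C3 and C4: `[Au+:2]<-1(<-[P:5](C2CCCCC2)(C2CCCCC2)C2CCCCC2)<-[C:3](CN[C:1](Cc2csc(n2)Nc2ccc(cc2)[C@@H](C)CC)=[O:6])#[CH:4]1>>[Au:2](/[CH:4]=[C:3]1/[O:6][C:1](Cc2csc(Nc3ccc(cc3)[C@H](CC)C)n2)=[NH+]C1)<-[P:5](C1CCCCC1)(C1CCCCC1)C1CCCCC1`. C3 carries the methylene group that leads to the amide nitrogen, C4 carries hydrogen, and C1 of the amide, double-bonded to O6, bears a methylene group ending in an aminothiazole with a sec-butylphenyl group on its nitrogen. The ligands on Au2 at the start include tricyclohexylphosphine. The whole is a singly charged cation, computed without a counterion. The energies and geometries were taken from OrbMol v2, which is a neural network potential. The amide oxygen O6 and the alkyne carbon C3 are the atoms to watch. The step is the closure of a five-membered ring by an amide oxygen on a gold-bound alkyne. By the drawing, C3-O6 forms while Au2-C3 breaks. The drawing ends in an oxazolinium ring with a gold-bearing methylidene group on C3, and the ring nitrogen there carries a proton.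

What the drawing leaves open is the shape of the path. How far has O6 reached towards C3 at the saddle, and how much of the hold of Au2 on C3 remains there? Does gold slide onto C4 as that hold loosens? Does the alkyne stretch, and does the bond from C1 to O6 stretch with it? Do P5, Au2 and C4 stay in line? How tall is the barrier, and where does the end lie against the start?

At the saddle point C3-O6 is 1.98 Å, in the second minimum 1.48 Å. Au2-C3 runs from 2.35 Å in the first minimum to 2.76 Å in the transition state and to 2.99 Å in the second minimum. In the first minimum Au2-C4 is 2.25 Å, at the saddle point 2.12 Å, in the second minimum 2.07 Å. C4-C3 is 1.22 Å in the first minimum, 1.25 Å at the saddle and 1.31 Å in the second minimum. O6-C1 passes from 1.21 Å in the first minimum to 1.24 Å in the transition structure and to 1.29 Å in the second minimum. OrbMol v2 imitates ωB97M-V/def2-TZVPD; a small network taught at this level on similar steps corrected its electronic energies. At the saddle point the angle P5-Au2-C4 is 177°, in the second minimum 173°. Gas-phase electronic energy is meant, counted from the first minimum. The step has to pass a 10.1 kcal/mol barrier. The path started from a single initial conformer. The end lies at 0.1 kcal/mol against the start, which counts as level.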